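At the reactant end of the path, where no bond has yet started to change, one molecule stands alone, and the whole step can be read from its two drawn ends: `CC(C)C[CH2:4][N+:8]#[C-:2]>>CC(C)C[CH2:4][C:2]#[N:8]`.

As drawn, from left to right, this step is a rearrangement of an isocyanide to a nitrile.

What does the reacting end of the molecule look like? C2 is bonded to N8 and to nothing else, by a triple bond, and it carries no hydrogen. N8 has two neighbours, C2 and C4. As drawn, N8 bears a formal positive charge and C2 a formal negative charge. The molecule as a whole is neutral.

What sits on the carbon that is joined to N8? C4 is a methylene carbon: it has two hydrogens, N8 as one heavy neighbour and a second methylene carbon as the other. That second methylene is joined to a methine carbon, which carries two methyl groups. The branch point is therefore two bonds away from C4. C2 and N8 carry no group of their own, and the chain holds no further heteroatom. There is no ring anywhere in the molecule.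

Which bonds change? There are two on the list. C4-C2 forms and C4-N8 breaks. No other atom takes part in a change of bonds. C4 keeps both of its hydrogens and its whole branched chain, and the chain goes with it from one atom of the carbon-nitrogen unit to the other. The triple bond between C2 and N8 is drawn on both sides of the reaction.

What has the molecule become at the product end? The order of the atoms has been exchanged: in the reactant N8 stands between C4 and C2, and in the product C2 stands between C4 and N8. N8 now has C2 as its single neighbour and ends the chain. C2 has two neighbours, C4 and N8. Neither atom carries a formal charge any more. All six carbons now form one connected skeleton, with the methine carbon and its two methyl groups at the far end from N8.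

At B3LYP-D3(BJ)/def2-SVP in the gas phase: electronic energies, counted from the minimum at the reactant end of the path; a bond's progress is the share made of its change in Wiberg bond order between the path's two ends.

43.2 kcal/mol up to the saddle point, -20.0 kcal/mol from end to end of the path.

The saddle point in numbers: C4-C2 1.82 Å (bond order 0.53) and C4-N8 1.87 Å (bond order 0.44).

At the saddle point the two forming and breaking bonds have come 53% of their way on the mean; its class, 195 steps computed alike, has a median of 61%, with eight of ten from 53% to 62%: this step lies at the lower edge of that span, within a point of its end.

Its class beside two others computed alike, in the order of their median reaction energies; each gives that median and the median of how far the bonds have come at the saddle points: 158 steps of the kind a 1,3-dipolar cycloaddition of an azimine to an alkyne: -51.5 kcal/mol, 30%; this step's own class, 195 steps: -19.3 kcal/mol, 61%; 67 steps of the kind a [1,7]-sigmatropic hydrogen shift: -3.7 kcal/mol, 49%.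

A next step of this step's class has 8 points to allow for around the class's median: eight of ten or more of its steps keep within that.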